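Look with me at the reaction as drawn: `C[C@:7]1(c2ccccn2)[CH2:3][O:6][C:9]1=O>>C[C:7](c1ccccn1)=[C:9]=O.[CH2:3]=[O:6]`. What sits on the reacting atoms of the molecule on the left? C7 carries a methyl group and a pyridine ring, attached through the ring carbon next to the nitrogen. Its other two bonds run to C3 and C9, and with four different groups around it, C7 is a stereocentre that holds no hydrogen. C3 is a methylene carbon with two hydrogens. O6 is an ester oxygen, bonded to C3 and C9. C9 is the carbonyl carbon, and the oxygen of its carbonyl group has no label of its own. How are these atoms joined? Go round and you pass C7, C3, O6 and C9, then return to C7: a four-membered ring that holds the ester group. As drawn, from left to right, this step is a [2+2] cycloreversion of a beta-lactone to a ketene and a carbonyl compound.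

Now, which bonds change? Two bonds break: C7-C3, the carbon-carbon bond from the stereocentre to the methylene carbon, and O6-C9, the bond from the ester oxygen to the carbonyl carbon. These two stand opposite each other in the ring. What of the other two ring bonds? C7-C9 rises to a double bond, and C3-O6 rises to a double bond. What do you find on the right? Two separate molecules. One is a ketene, `C[C:7](=[C:9]=O)c1ccccn1`: C7 now bears the methyl group, the pyridine ring and a double bond to C9, and C9 has a double bond on each side. The other is formaldehyde, `[CH2:3]=[O:6]`, with C3 as its carbon and O6 as its oxygen.

Barriers from the reactant at its lowest located minimum, in electronic energy, in the gas phase, on geometries optimised at B3LYP-D3(BJ)/def2-SVP. Between B3LYP-D3(BJ)/def2-SVP and B3LYP-D3(BJ)/def2-TZVP this step's barrier moves by -2.5 kcal/mol: from 57.2 kcal/mol to 54.7 kcal/mol. The 161 steps of its class computed alike show -2.7 kcal/mol in the median for that change, eight of ten between -3.6 kcal/mol and -2.3 kcal/mol: this step lies inside that span. What to allow for on a next step of this class computed alike: 0.9 kcal/mol around the barrier at B3LYP-D3(BJ)/def2-SVP with the class's median added, as in eight of ten or more of these steps. On this step itself 57.2 kcal/mol with the median added gives 54.5 kcal/mol, 0.2 kcal/mol from the 54.7 kcal/mol at B3LYP-D3(BJ)/def2-TZVP: within that allowance. B3LYP-D3(BJ)/def2-TZVP puts this step's barrier too low: on the same geometries ωB97M-V/def2-TZVP gives 63.2 kcal/mol.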